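What exactly do I quote as the barrier of this step?

Let us start with the drawing and leave the numbers aside for a moment: `C[Si-:4](C)[S@H+:9]C1(C2CC2)CC1>>C[SiH:4](C)[S:9]C1(C2CC2)CC1`. On the left, Si4 carries two methyl groups and a formal negative charge. S9 is bonded to Si4, carries H9 and has a formal positive charge. The remaining group on sulfur is a three-membered carbon ring, and the ring carbon at the point of attachment bears a second three-membered ring. On the right, both formal charges are gone and the former H9 is bonded to Si4. The Si4-H9 bond forms and the S9-H9 bond breaks.

As drawn, from left to right, this step is a shift of a hydrogen from sulfur to silicon in the Lewis adduct of a silylene with a single thiol molecule, the second half of the insertion into the S-H bond, computed in the gas phase.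

That gives us one saddle point and several questions. How high does it stand above the reactant? What becomes of that number when the kind of energy changes? And what becomes of it when the level of theory changes?

We need a reference for all of this. Unless something else is named, an energy here is an electronic energy at ωB97M-V/def2-TZVP on geometries from B3LYP-D3(BJ)/def2-SVP in the gas phase and a barrier is counted from the reactant at its lowest located minimum. On that footing, the step has a barrier of 15.0 kcal/mol at ωB97M-V/def2-TZVP//B3LYP-D3(BJ)/def2-SVP in the gas phase, in electronic energy, above the reactant at its lowest located minimum.

Now go through the kinds of energy one at a time. With zero-point energy included, the step has a barrier of 13.0 kcal/mol at ωB97M-V/def2-TZVP//B3LYP-D3(BJ)/def2-SVP in the gas phase, in electronic energy with zero-point energy, above the reactant at its lowest located minimum. The same change can be followed on the geometry's own level: the barrier, counted from the reactant at its lowest located minimum, falls by 2.0 kcal/mol when electronic energy with zero-point energy takes the place of electronic energy at B3LYP-D3(BJ)/def2-SVP in the gas phase.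

Enthalpy is the next kind, and the calculation places the step at a barrier of 12.8 kcal/mol at ωB97M-V/def2-TZVP//B3LYP-D3(BJ)/def2-SVP in the gas phase, in enthalpy, above the reactant at its lowest located minimum. The barrier, counted from the reactant at its lowest located minimum, falls by 2.2 kcal/mol when enthalpy takes the place of electronic energy at B3LYP-D3(BJ)/def2-SVP in the gas phase.

Then comes the kind that rate theory uses: the work it takes, at fixed temperature and pressure, to carry the reactant to the saddle point, thermal motion included. The harmonic treatment gives a barrier of 13.1 kcal/mol at ωB97M-V/def2-TZVP//B3LYP-D3(BJ)/def2-SVP in the gas phase, in free energy (harmonic, 1 atm), above the reactant at its lowest located minimum. The barrier, counted from the reactant at its lowest located minimum, falls by 1.9 kcal/mol when free energy (harmonic, 1 atm) takes the place of electronic energy at B3LYP-D3(BJ)/def2-SVP in the gas phase.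

What about the low modes? Their treatment after Grimme brings a barrier of 13.1 kcal/mol at ωB97M-V/def2-TZVP//B3LYP-D3(BJ)/def2-SVP in the gas phase, in free energy (low modes after Grimme, 1 atm), above the reactant at its lowest located minimum.

The standard state is the last choice of this sort. Harmonic free energy at the new standard state comes to a barrier of 13.1 kcal/mol at ωB97M-V/def2-TZVP//B3LYP-D3(BJ)/def2-SVP in the gas phase, in free energy (harmonic, 1 M), above the reactant at its lowest located minimum. With the low modes treated after Grimme as well, the step has a barrier of 13.1 kcal/mol at ωB97M-V/def2-TZVP//B3LYP-D3(BJ)/def2-SVP in the gas phase, in free energy (low modes after Grimme, 1 M), above the reactant at its lowest located minimum.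

Now for the level of theory, back in bare electronic energy. Keeping the structures of the saddle point and of the minima on both sides as B3LYP-D3(BJ)/def2-SVP gave them, the barrier in electronic energy above the reactant at its lowest located minimum in the gas phase is 10.9 kcal/mol at B3LYP-D3(BJ)/def2-SVP, 12.4 kcal/mol at B3LYP-D3(BJ)/6-31G(d), 11.1 kcal/mol at PBE0-D3(BJ)/def2-TZVP, 12.5 kcal/mol at ωB97X-D/def2-SVP and 15.0 kcal/mol at ωB97M-V/def2-TZVP.

How does each of the other levels stand against the one that produced the geometries? Take the smaller basis first: in electronic energy in the gas phase, the change from B3LYP-D3(BJ)/def2-SVP to B3LYP-D3(BJ)/6-31G(d)//B3LYP-D3(BJ)/def2-SVP raises the barrier, counted from the reactant at its lowest located minimum, by 1.5 kcal/mol. In electronic energy in the gas phase, the change from B3LYP-D3(BJ)/def2-SVP to PBE0-D3(BJ)/def2-TZVP//B3LYP-D3(BJ)/def2-SVP moves the barrier, counted from the reactant at its lowest located minimum, by 0.2 kcal/mol: the two values count as about the same. In electronic energy in the gas phase, the change from B3LYP-D3(BJ)/def2-SVP to ωB97X-D/def2-SVP//B3LYP-D3(BJ)/def2-SVP raises the barrier, counted from the reactant at its lowest located minimum, by 1.6 kcal/mol.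

Finally, where does the step lead? It ends at `C[SiH](C)SC1(C2CC2)CC1`.

The step has a -54.8 kcal/mol reaction energy at B3LYP-D3(BJ)/def2-SVP in the gas phase, in electronic energy, between the minima at the two ends of the path.

It also has a -57.3 kcal/mol reaction energy at ωB97M-V/def2-TZVP//B3LYP-D3(BJ)/def2-SVP in the gas phase, in electronic energy, between the minima at the two ends of the path.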